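At the reactant end of the path two separate molecules lie side by side: `CC[N+:9](=[CH2:5])[O-:8]`, in which N9 carries an ethyl group, a formal positive charge, a double bond to the methylene carbon C5 and a single bond to the negatively charged O8; and `O=C1OC[CH:1]=[CH:7]1`, a five-membered lactone whose ring holds the double bond C7-C1, with C7 attached to the carbonyl carbon and C1 attached to the ring methylene group. The product is `CC[N:9]1[CH2:5][C@@H:7]2C(=O)OC[C@@H:1]2[O:8]1`. Reading one drawing against the other gives the list of changes. C5-C7 forms and O8-C1 forms. C5-N9 drops to a single bond, and C7-C1 drops to a single bond. C7 and C1 are neighbours in the lactone, so the new ring is fused to the old one across that bond, and both become stereocentres. In the transition state the reacting atoms C5, N9, O8, C1 and C7 form a ring of five atoms, and the arrangement treated here is the endo one.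

The drawings leave several things open. How high is the barrier? Where on the path does the transition state lie? Do the carbon-carbon bond and the carbon-oxygen bond change together, or does one of them go before the other?

Two conventions are needed for what comes next: what follows is electronic energy at B3LYP-D3(BJ)/def2-SVP in the gas phase wherever nothing else is named, with each barrier counted from the complex of the two partners, and bond orders are Wiberg bond orders in the IAO basis.

The place to begin is the start of the stretch, and the things to look at are the two gaps between the partners, from the methylene carbon to C7 and from the oxygen to C1. In the calculation, at 2% of the stretch of the path in which the bonds change the electronic energy at B3LYP-D3(BJ)/def2-SVP in the gas phase is 3.1 kcal/mol above the complex of the two partners, with C5-C7 at 2.77 Å (bond order 0.04), O8-C1 at 2.52 Å (0.07).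

The top of the profile comes next. On the location of the saddle point, the transition state lies at 55% of the stretch of the path in which the bonds change. The computed profile has a barrier in electronic energy above the complex of the two partners at B3LYP-D3(BJ)/def2-SVP in the gas phase that comes to 14.8 kcal/mol. A single-point evaluation on the same geometries yields a barrier in electronic energy above the complex of the two partners at ωB97M-V/def2-TZVP//B3LYP-D3(BJ)/def2-SVP in the gas phase that comes to 17.5 kcal/mol. Both are results of a model, and nothing about rates is claimed from them.

Beyond the saddle point the same two contacts remain the quantities to watch, now alongside the energy on the product side of the top. There, at 74% of the stretch of the path in which the bonds change the electronic energy at B3LYP-D3(BJ)/def2-SVP in the gas phase is 8.5 kcal/mol above the complex of the two partners, with C5-C7 at 1.89 Å (bond order 0.68), O8-C1 at 1.80 Å (0.66).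

What remains is the question of sequence between the two new bonds, which single points on a path address only one position at a time. Over the whole stretch the analysis of bond orders finds that along the path O8-C1 and C5-C7 change together.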